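What can be read off the drawing before any energy is asked for? The difluoromethyl member is drawn as `CC[C:5]#[N+:7][CH2-:4].FC(F)[C:2]1=[CH:6]CCC1>>CC[C:5]1=[N:7][CH2:4][C@:2]2(C(F)F)CCC[C@H:6]12`, and the trifluoromethyl member as `CC[C:5]#[N+:7][CH2-:4].FC(F)(F)[C:2]1=[CH:6]CCC1>>CC[C:5]1=[N:7][CH2:4][C@@:2]2(C(F)(F)F)CCC[C@@H:6]12`. The molecule `[CH2-:4][N+:7]#[C:5]CC` is common to both. In it C4 is a methylene end with the formal negative charge, N7 carries the formal positive charge, and C5 bears an ethyl group. The other molecule is a five-membered ring with one double bond. That double bond joins C2, which bears the fluorinated group, to C6, which bears one hydrogen. Two bonds form, C5-C6 and C4-C2. The members differ in one place: a hydrogen of the group on C2 is replaced by a fluorine. The changed group therefore sits directly on an atom that gains a bond.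

What should that change do to the barrier? The forecaster reasoned that this dipole would react through its own occupied orbital. The forecaster expected the step to run faster on an alkene poorer in electrons. It reasoned that the trifluoromethyl group would pull electron density away more strongly, with three fluorines against two. The forecaster judged that this electronic effect would outweigh any difference in size between the groups. The forecaster expected the trifluoromethyl member to have the lower barrier, and it judged how wide the gap would be.

How high are the barriers themselves? Energies are given in electronic energy at ωB97M-V/def2-TZVP//B3LYP-D3(BJ)/def2-SVP in the gas phase and a barrier is counted from the separated molecules, unless something else is named. The blind forecast that the trifluoromethyl member would have the lower barrier holds: the barrier in electronic energy above the separated molecules at ωB97M-V/def2-TZVP//B3LYP-D3(BJ)/def2-SVP in the gas phase for the difluoromethyl member, 4.2 kcal/mol, is higher than that for the trifluoromethyl member, 2.5 kcal/mol. Now the size of the gap. The blind forecast of 1.5 kcal/mol for the gap by which the trifluoromethyl member would lie below the other, both barriers taken in electronic energy above the separated molecules at ωB97M-V/def2-TZVP//B3LYP-D3(BJ)/def2-SVP in the gas phase, came out 0.2 kcal/mol too small, which counts as a hit. Stated from one member to the other, the barrier in electronic energy above the separated molecules at ωB97M-V/def2-TZVP//B3LYP-D3(BJ)/def2-SVP in the gas phase of the difluoromethyl member lies 1.7 kcal/mol above that of the trifluoromethyl member.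

What has to be known next is the state of the bonds at the saddle point. The group stands on C2. The next bond to ask about is C4-C2, then C5-C6. By bond order is meant the Wiberg bond order in the IAO basis, at B3LYP-D3(BJ)/def2-SVP. C5-C6 and C4-C2 are about equally far along at the transition state of the difluoromethyl member. How does the trifluoromethyl member compare on these measures? The two members are about the same in the mean share of their change in bond order that the two forming bonds have made, the share of its change in bond order that C5-C6 has made, the share of its change in bond order that C4-C2 has made and the synchronicity, all at the transition state. And where on the path does the saddle point stand? The transition state is early in both members.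

Where does the step end? The reaction energy in electronic energy between the separate, relaxed molecules of the two sides at ωB97M-V/def2-TZVP//B3LYP-D3(BJ)/def2-SVP in the gas phase for the trifluoromethyl member, -82.1 kcal/mol, is lower than that for the difluoromethyl member, -80.8 kcal/mol. One check remains: what do the barriers look like at the level used for the geometries? The barrier in electronic energy above the separated molecules at B3LYP-D3(BJ)/def2-SVP in the gas phase for the trifluoromethyl member, -1.0 kcal/mol, is lower than that for the difluoromethyl member, 0.6 kcal/mol.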